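`Cl[C:6]#[N+:5][O-:8].C1C[C:3](=[O:9])C1`

Chlorine sits on C6, the carbon end of the nitrile oxide, and C3, the carbonyl carbon of the other partner, is a member of a four-membered ring. The reaction as drawn is `Cl[C:6]#[N+:5][O-:8].C1C[C:3](=[O:9])C1>>Cl[C:6]1=[N:5][O:8][C:3]2(CCC2)[O:9]1`. The step drawn here, read from left to right, is a 1,3-dipolar cycloaddition of a nitrile oxide to a carbonyl group. On the left stand two molecules. The nitrile oxide `[O-:8][N+:5]#[C:6]Cl` has a triple bond C6-N5, a formal plus on N5 and a formal minus on O8. The other molecule is cyclobutanone, `[O:9]=[C:3]1CCC1`, with its carbonyl bond O9-C3. On the right stands one molecule, `Cl[C:6]1=[N:5][O:8][C:3]2(CCC2)[O:9]1`, which carries no formal charges. Two bonds are new there: C6-O9 and O8-C3. O9-C3 drops to a single bond. C6-N5, triple on the left, is drawn double on the right. No bond breaks outright. The new five-membered ring takes three atoms from the nitrile oxide, C6, N5 and O8, and two from the ketone, C3 and O9. C3 is shared with the four-membered ring, which makes the product a spiro compound. For both reaction energies the reactant side's energy is taken off the product side's: a difference between the separate, relaxed molecules of the two sides; the class is one in which two molecules become one; a single level serves throughout, B3LYP-D3(BJ)/def2-SVP in the gas phase, for geometries and harmonic frequencies too; 298.15 K, every species an ideal gas at 1 atm; the entropy term means minus the temperature times the entropy of the product side less that of the reactant side, so lost entropy shows as a plus. In electronic energy the reaction energy is -38.6 kcal/mol, in free energy -20.7 kcal/mol: this step's correction comes to +17.9 kcal/mol. By itself the entropy term is +15.7 kcal/mol: of two molecules' translation and rotation only one molecule's is left in the product; the rest of the correction, +2.2 kcal/mol, is zero-point energy and thermal enthalpy. Whatever the class, over 30,148 computed steps in which two molecules become one, the largest with 28 non-hydrogen atoms, the correction has a median of +18.1 kcal/mol, and four in five lie between +16.0 kcal/mol and +19.8 kcal/mol; without a class to go by, the rule by the count of molecules gives the estimate: the electronic reaction energy plus 18.1 kcal/mol, with a margin of 2.1 kcal/mol. That margin comes from the classes counted, most of them cycloadditions, and does not hold for every class: many steps that join two molecules add only about 15 kcal/mol. The 75 steps counted for this class have their median correction at +17.4 kcal/mol, and four in five of the corrections lie between +16.2 kcal/mol and +18.4 kcal/mol; this step lies inside that range. The reaction energy in free energy of a further step of this class is estimated as its electronic reaction energy plus 17.4 kcal/mol, the margin being 1.2 kcal/mol (how far that range reaches from its median: at least four in five of the counted steps stay within that margin); the margins told here describe the correction's spread, not the reaction energy's accuracy. Worked on this step, the rule by the count of molecules gives -20.5 kcal/mol; the calculation has -20.7 kcal/mol; the two lie 0.2 kcal/mol apart, inside the count's margin of 2.1 kcal/mol. By the class's median, -38.6 kcal/mol plus 17.4 kcal/mol, the estimate for this step is -21.2 kcal/mol: a gap of 0.5 kcal/mol to the computed -20.7 kcal/mol, inside the class's margin of 1.2 kcal/mol; here the rule by the count of molecules comes nearer. This step's electronic reaction energy is better taken from ωB97M-V/def2-TZVP, which on the same geometries gives -46.7 kcal/mol.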